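In the drawn step `CC(C)CC[S@@H+:2][Si-:9](C)C>>CC(C)CC[S:2][SiH:9](C)C`, S2 carries an isopentyl chain and H2, and Si9, bonded to S2, carries two methyl groups. As drawn, from left to right, this step is a shift of a hydrogen from sulfur to silicon in the Lewis adduct of a silylene with a single thiol molecule, the second half of the insertion into the S-H bond, computed in the gas phase. The reactant `CC(C)CC[SH+:2][Si-:9](C)C` is one molecule with two opposite formal charges on neighbouring atoms, positive on S2 and negative on Si9. S2 has three neighbours in it: the chain carbon, H2 and Si9. Si9 also has three: S2 and the two methyl carbons. The product `CC(C)CC[S:2][SiH:9](C)C` carries no formal charge on any atom. S2 has two neighbours there, the chain carbon and Si9, while Si9 has four: S2, the former H2 and the two methyl carbons. The Si9-H2 bond is new on the product side, and the S2-H2 bond is gone, leaving H2 attached to silicon alone. The geometries come from B3LYP-D3(BJ)/def2-SVP and stay the same at both levels; electronic energies in the gas phase are used throughout; reaction energies are differences between the reactant and the product, each at its lowest located minimum. At B3LYP-D3(BJ)/def2-SVP this step's reaction energy is -52.1 kcal/mol; at ωB97M-V/def2-TZVP it is -54.1 kcal/mol: a shift of -2.0 kcal/mol. Over 141 counted steps of this class, the shift has its median at -1.7 kcal/mol; -2.5 kcal/mol to -0.9 kcal/mol holds eight of ten; this step, one of those counted, lies inside that span. For a further step in this class, take 1.7 kcal/mol off the value at B3LYP-D3(BJ)/def2-SVP, and the result estimates that step's reaction energy at ωB97M-V/def2-TZVP, allowing 0.8 kcal/mol (how far that span reaches from its median); the margin tells how well the one level can stand in for the other in this class, not how accurate either is. This step by the rule: -52.1 kcal/mol less 1.7 kcal/mol comes to -53.8 kcal/mol; the calculation at ωB97M-V/def2-TZVP has -54.1 kcal/mol; the difference, 0.3 kcal/mol, is inside the margin; if the 1.7 kcal/mol is left out, the gap comes to 2.0 kcal/mol.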